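In `C/[N:2]=[N+:5](\C)[N-:7]c1ccc(F)cc1.Br[C:1]#[CH:8]>>C[N:2]1[N:5](C)[N:7](c2ccc(F)cc2)[C:1](Br)=[CH:8]1`, the groups at the reacting atoms can be read straight off the drawing. One methyl group sits on N2 and another on N5. N7 bears a phenyl ring with a fluorine atom at its para position. On the alkyne, C1 bears bromine and C8 bears hydrogen.

As drawn, from left to right, this step is a 1,3-dipolar cycloaddition of an azimine to an alkyne.

What does each molecule bring to the step? The azimine `C/[N:2]=[N+:5](\C)[N-:7]c1ccc(F)cc1` is a chain of three nitrogen atoms with N5 in the middle and N2 and N7 at the ends. N2 is joined to N5 by a double bond. N5 carries a formal positive charge and N7 a formal negative charge, so the molecule is neutral overall. The alkyne `[CH:8]#[C:1]Br` is terminal, with a triple bond between C1 and C8.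

Which ends of the two molecules are joined? N2, the end with the methyl group, pairs with C8, the carbon with the hydrogen. N7, the end with the aryl ring, pairs with C1, the carbon with the bromine.

Which bonds change? Two bonds form, N2-C8 and N7-C1, and none breaks as drawn. N2-N5 drops to a single bond, and C8-C1 drops to a double bond. N5-N7 is drawn as a single bond on both sides of the arrow. At the saddle point the reacting atoms form a ring of five atoms.

What is new in the product? The product `C[N:2]1[CH:8]=[C:1](Br)[N:7](c2ccc(F)cc2)[N:5]1C` holds a five-membered ring of three nitrogen atoms and two carbon atoms. Within it, C1 bears bromine and N7, C8 bears hydrogen and N2, and no formal charge remains.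

Barriers from the separated molecules, in electronic energy, in the gas phase, on geometries optimised at B3LYP-D3(BJ)/def2-SVP.

At B3LYP/def2-SVP this step's barrier is 20.8 kcal/mol, at B3LYP-D3(BJ)/def2-SVP 11.2 kcal/mol: a move by -9.6 kcal/mol. The class's own record, 255 steps computed alike: a median move of -8.8 kcal/mol, eight of ten from -10.2 kcal/mol to -7.4 kcal/mol: this step lies inside that span. A next step of this class computed alike: its barrier at B3LYP/def2-SVP plus the class's median, give or take 1.4 kcal/mol, is what to expect at B3LYP-D3(BJ)/def2-SVP: it held in eight of ten or more of these steps. On this step itself 20.8 kcal/mol with the median added gives 12.0 kcal/mol, 0.8 kcal/mol from the 11.2 kcal/mol at B3LYP-D3(BJ)/def2-SVP: within that allowance.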